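Let us put the step on the board and read it from left to right: `C/[C:7]([CH3:5])=[C:3](\Cl)[CH:2]=[O:9]>>C[C:7](=[CH2:5])/[C:3](Cl)=[CH:2]\[OH:9]`.

The forecaster pictured a cyclic path for the hydrogen, a path running from C5 over C7 and C3 to C2 and O9. It expected the aldehyde to need O9 turned toward the methyl group. The forecaster reasoned that this geometry would be available without severe twisting.

As drawn, from left to right, this step is a [1,5] sigmatropic shift of hydrogen from a methyl group, cis to the carbonyl group, to the oxygen of an enone or enal, giving a dienol.

We read the drawing slowly before we ask for any height. C3 carries the chlorine and the aldehyde carbon C2, and C7 carries two methyl groups. One of these methyl groups, the one with C5, carries the moving hydrogen H5. On the right of the arrow, the former H5 sits on O9, C5 is a methylene end, and C2 bears a hydroxyl group. So H5-C5 breaks and H5-O9 forms. C5-C7 rises to a double bond and C3-C2 rises to a double bond. C7-C3 drops to a single bond and C2-O9 drops to a single bond. Each drawn double bond moves one position along the chain.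

What should the climb cost? The forecaster mistook the C5 methyl group, which is in fact allylic, for an unactivated one, and so argued that a strong carbon-hydrogen bond would have to be cleaved while the new oxygen-hydrogen bond formed. The forecaster judged that the chlorine on C3 could change that picture only slightly, and it thought the methyl group on C7 a spectator.

What should the transition state look like? The forecaster reasoned that the step would give up a carbonyl group for a carbon-carbon double bond and a hydroxyl group. The forecaster concluded that such a step should run uphill, and that its transition state should therefore be late. The forecaster pictured the carbon-hydrogen bond well stretched at that point. It expected the oxygen-hydrogen bond to stand closer to its final length than the breaking bond would to its initial one.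

Now we open the calculation and take one question at a time. Energies are given in electronic energy at ωB97M-V/def2-TZVP//B3LYP-D3(BJ)/def2-SVP in the gas phase and a barrier is counted from the minimum at the reactant end of the path, unless something else is named. The search ends at a transition state with a single imaginary frequency of 1767i cm-1. Of the stretching of the two forming and breaking bonds in the imaginary mode, H5-O9 makes up 53%.

How high does this point stand? The calculation arrives at a barrier that comes to 31.0 kcal/mol above the minimum at the reactant end of the path, in electronic energy at ωB97M-V/def2-TZVP//B3LYP-D3(BJ)/def2-SVP in the gas phase. The blind forecast of 40.0 kcal/mol for the barrier in electronic energy above the minimum at the reactant end of the path at ωB97M-V/def2-TZVP//B3LYP-D3(BJ)/def2-SVP in the gas phase was 9.0 kcal/mol too high. For the step as a whole, we write down a reaction energy that comes to 10.5 kcal/mol between the minima at the two ends of the path, in electronic energy at ωB97M-V/def2-TZVP//B3LYP-D3(BJ)/def2-SVP in the gas phase.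

Next we want to see what the electrons are doing. By bond order is meant the Wiberg bond order in the IAO basis, by charge the IAO charge, at B3LYP-D3(BJ)/def2-SVP. On the bonds to the moving hydrogen, the transition state has H5-C5 with a bond order of 0.43 at the transition state and H5-O9 with a bond order of 0.43. Along the backbone the optimised structure shows C5-C7 with a bond order of 1.38 and C3-C2 with a bond order of 1.39. Beside these we put C7-C3 with a bond order of 1.32 and C2-O9 with a bond order of 1.43.

Now the atoms, each at both places on the path. Take the moving atom, with H5 with a charge of 0.16 e at the reactant end of the path and then H5 with a charge of 0.27 e at the transition state. The carbon that gives it up comes with C5 with a charge of -0.39 e at the reactant end of the path and then C5 with a charge of -0.45 e at the transition state. The oxygen that receives it has O9 with a charge of -0.39 e at the reactant end of the path and then O9 with a charge of -0.41 e at the transition state.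

How far has the transfer come at this point of the path? H5-C5 has covered 56% of the way to its product bond order. H5-O9 has covered 52% of the way to its product bond order. On average the two forming and breaking bonds stand at 54% of their change in bond order. The blind forecast that the transition state would be late does not hold: this is a central transition state. At the transition state, H5-C5 and H5-O9 are about equally far along, with a synchronicity of 0.96 at the transition state. The path has a single stage.

Last come the distances on the board. The methyl carbon starts out with H5-C5 measuring 1.10 Å at the reactant end of the path. The transition state brings H5-C5 measuring 1.40 Å at the transition state. The forecast of 1.42 Å for H5-C5 was 0.02 Å too long, which counts as a hit. The other bond we take from the opposite end, where the calculation has H5-O9 measuring 0.97 Å at the product end of the path. Back at the saddle of the path stands H5-O9 measuring 1.24 Å at the transition state. The forecast of 1.24 Å for H5-O9 was exactly right, which counts as a hit.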